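What can be said about this barrier before anything is computed for this molecule? Start with the drawings and see how much they give.

The reactant is `C[C@H]1N[C@]1(C)C#N`, with labels `C[C@]1(C#N)[NH:3][C@@H:5]1C`. It holds a ring of three atoms: the nitrogen N3, the carbon C5, and a second carbon that carries a methyl group and the cyano group. C5 carries its own methyl group and the hydrogen H5. N3 has one hydrogen of its own.

The product is `C[C-]1[NH2+][C@]1(C)C#N`, with labels `C[C@]1(C#N)[NH2+:3][C-:5]1C`. The small ring is still there. The former H5 now sits on N3, which is drawn with two hydrogens and a positive formal charge. C5 has given up its hydrogen and is drawn with a negative formal charge. The bookkeeping is short: N3-H5 forms, C5-H5 breaks. Nothing else in the skeleton is redrawn. N3 and C5 are direct neighbours, so the hydrogen moves between adjacent atoms, and the reacting atoms N3, H5 and C5 close a ring of three at the transition state.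

How high is the climb for such a shift? A note on conventions before the energies: the level is ωB97M-V/def2-TZVP//B3LYP-D3(BJ)/def2-SVP in the gas phase and the energies are given in electronic energy, unless something else is named; a barrier is counted from the minimum at the reactant end of the path. For this molecule the saddle point search ends with a barrier of 78.6 kcal/mol in electronic energy above the minimum at the reactant end of the path at ωB97M-V/def2-TZVP//B3LYP-D3(BJ)/def2-SVP in the gas phase. Where does the charge-separated product lie? The two ends of the path are separated by a reaction energy of 56.1 kcal/mol in electronic energy between the minima at the two ends of the path at ωB97M-V/def2-TZVP//B3LYP-D3(BJ)/def2-SVP in the gas phase. On where the saddle point lies along the path, this is a central transition state.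

Now back to the opening question: what was available beforehand? Only relatives with the same bond changes.

What makes these reactions one class: N3-H5 forms, and C5-H5 breaks; one reactant molecule; the data set of Grambow, Pattanaik and Green, computed anew at B3LYP-D3(BJ)/def2-SVP. Nothing else is shared by rule. The numbers of the class are counted over 52 of the reactions of this class from the data set of Grambow, Pattanaik and Green that we have computed anew, drawn by lot, each with a path of our own that joins its two ends.

The anchor for my notes is a median barrier of the class of 75.6 kcal/mol in electronic energy above the minimum at the reactant end of the path. Toward the bottom of the spread stands a 10th-percentile barrier of the class of 64.9 kcal/mol. How close does the card get for this case? Checked against the computed value, the class card's estimate of 75.3 kcal/mol for the barrier in electronic energy above the minimum at the reactant end of the path at ωB97M-V/def2-TZVP//B3LYP-D3(BJ)/def2-SVP in the gas phase, made without this reaction, came out 3.3 kcal/mol too low. How good is this way of estimating over the sample? The count over the sample yields a mean absolute error of 8.9 kcal/mol for the card's own estimate of the barrier in electronic energy (the median of the other members), each member left out in turn.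

Can the geometry of the saddle point be estimated the same way? For the forming bond the card holds a median N3-H5 length of 1.18 Å at the transition states of the class, bracketed by a 10th-percentile N3-H5 length of 1.12 Å and a 90th-percentile N3-H5 length of 1.25 Å. For the breaking bond I have only a 10th-percentile C5-H5 length of 1.35 Å. For the new bond to nitrogen, the class card's estimate of 1.18 Å for N3-H5 at the transition state, made without this reaction, came out 0.02 Å too short. For the bond that C5 gives up, the class card's estimate of 1.39 Å for C5-H5 at the transition state, made without this reaction, came out exactly right. The optimised saddle point itself has 1.20 Å for N3-H5 and 1.39 Å for C5-H5 at the transition state.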